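Which bonds are made and broken in `C1CC([N+:5]([CH-:7][CH:3]=[CH2:1])=[CH2:8])C1>>C1CC([N:5]2[CH:7]=[CH:3][CH2:1][CH2:8]2)C1`, and what barrier do two calculations on the same geometries give this step?

As drawn, from left to right, this step is a 1,5-electrocyclisation of a C-vinyl azomethine ylide.

One bond has to be made, C8-C1, and no bond has to be broken outright. Three further bonds change order: C7-C3 rises to a double bond, N5-C8 drops to a single bond, and C3-C1 drops to a single bond.

The reactant is an open chain of five heavy atoms, running C8, N5, C7, C3, C1. C8 is a methylene end, doubly bonded to N5. N5 carries the formal positive charge and has three neighbours: C8, C7 and one carbon of the cyclobutyl ring. C7 carries the formal negative charge and one hydrogen, and it is singly bonded to C3. C3 also bears one hydrogen and is doubly bonded to C1, the second methylene end. The two formal charges stand on neighbouring atoms, and the molecule is neutral overall. The reacting chain bears no substituent apart from the cyclobutyl ring on N5. That four-membered ring carries no labelled atom, and none of its bonds is among those that change.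

The bond between the two methylene ends closes a new five-membered ring made up of N5, C7, C3, C1 and C8. Its one double bond joins C7 and C3, which keep one hydrogen each, while C1 and C8 are now ring methylene groups. N5 is a neutral ring nitrogen that still bears the cyclobutyl group, and both formal charges are gone.

Geometries from B3LYP-D3(BJ)/def2-SVP; on them electronic energies in the gas phase, barriers from the reactant at its lowest located minimum.

10.7 kcal/mol at M06-2X/def2-TZVP, 9.2 kcal/mol at ωB97M-V/def2-TZVP: this step's barrier moves by -1.5 kcal/mol between the two.

Over 93 steps of the class, computed alike, that change has a median of -1.6 kcal/mol; its middle eight tenths run from -2.4 kcal/mol to -1.4 kcal/mol: this step lies inside that span.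

In eight of ten or more of these steps the class's median, added to the barrier at M06-2X/def2-TZVP, gave the barrier at ωB97M-V/def2-TZVP to within 0.8 kcal/mol: on a next step of the class computed alike allow for that much.

This step's own sum, 9.1 kcal/mol, misses its barrier at ωB97M-V/def2-TZVP by 0.1 kcal/mol: within the allowance; with nothing added the two barriers lie 1.5 kcal/mol apart; this step is itself among the 93 steps counted.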